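`COC(=O)c1ccc[c:6]([N:5]=[N+:1]=[N-:8])[n:2]1>>COC(=O)c1ccc[c:6]2[n:5][n:1][n:8][n:2]12`

`c1cc(-c2ccoc2)[n:2][c:6]([N:5]=[N+:1]=[N-:8])c1>>c1cc(-c2ccoc2)[n:2]2[n:8][n:1][n:5][c:6]2c1`

Read from left to right, both reactions drawn here are of one class: each is an azide-tetrazole ring closure.

The one change between the two structures is a single group: the methoxycarbonyl member carries a methoxycarbonyl group where the 3-furyl member carries a 3-furyl group. Each reactant is a pyridine ring with its ring nitrogen labelled N2 and an azide chain on the neighbouring ring carbon, C6. The chain runs from C6 through N5 and N1 to the terminal N8.

Same bond change in both members: N2-N8 forms, and no bond breaks as drawn. The reactant has C6-N5 drawn single and N1-N8 drawn double; in the product each of them is a bond of the new ring. That ring has five atoms, C6, N5, N1, N8 and N2, four of them nitrogen, and it shares C6 and N2 with the six-membered ring.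

Where the changed group sits: on the other ring carbon adjacent to N2. That carbon carries no label and forms no new bond, and the group stands next to the atom that takes the new bond. The methoxycarbonyl group is attached through its carbonyl carbon, the 3-furyl group through a carbon of its oxygen-containing five-membered ring. Each product is a fused bicycle, a tetrazole ring on a six-membered ring, with the group still in place.

Each structure is the one optimised in the gas phase, with the solvent model added by a single-point calculation; gaps of 1.0 kcal/mol or less are left uncalled; electronic energy and the level B3LYP-D3(BJ)/def2-SVP apply to every barrier here; a barrier means, for both members, the height above the reactant at its lowest located minimum.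

In the gas phase, the methoxycarbonyl member has a barrier of 20.9 kcal/mol and the 3-furyl member one of 19.6 kcal/mol, a gap of 1.3 kcal/mol with the 3-furyl member as the lower.

The methoxycarbonyl member comes to a barrier of 19.9 kcal/mol in a conductor-like polarizable continuum model of acetonitrile, the 3-furyl member to one of 18.7 kcal/mol; the gap is 1.2 kcal/mol, and the lower barrier is the 3-furyl member's.

With the change of medium the methoxycarbonyl member's barrier moves by -1.0 kcal/mol and the 3-furyl member's by -0.9 kcal/mol; the gap, the 3-furyl member's barrier less the methoxycarbonyl member's, goes from -1.3 kcal/mol to -1.2 kcal/mol: a move of 0.1 kcal/mol.

Over 424 counted pairs, made of 368 reactions of this class, 1.0 kcal/mol is the median size of a barrier's move and 0.3 kcal/mol that of a gap's; eight of ten gaps move by 0.5 kcal/mol or less; among the 82 pairs with a called gap in the gas phase the order is the same in the conductor-like model of acetonitrile for 59, the other way round for none and too close to call for 23; this pair is one of those counted.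

With a further pair of the class in view, the estimate of the gap in the conductor-like model of acetonitrile is the gap in the gas phase, to within 0.5 kcal/mol in eight cases of ten; the barriers themselves move at least twice as far: 1.0 kcal/mol in the median against 0.3 kcal/mol; what is counted is what the change of medium does to a pair's gap, not the error of the continuum model.

Worked on this pair: a move of 0.1 kcal/mol, within the allowance of 0.5 kcal/mol; the order of the two holds, with the 3-furyl member the lower in the gas phase as in the conductor-like model of acetonitrile.

How often such an estimate holds was counted on some computed cases of the class; for further cases it may hold less often.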